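`CC[C@@H:8](Cc1ccccc1)[C:2](=O)[CH:7]=[N+:5]=[N-:4]`

C2 is a carbonyl carbon with two carbon neighbours. One is C7, a diazo carbon that carries one hydrogen and the nitrogen chain of N5 and N4. The other is C8, a stereocentre bearing an ethyl group, a benzyl group and one hydrogen. N5 carries a formal positive charge and N4 a formal negative charge.

What does the reaction make of these groups? With its labels it reads `CC[C@@H:8](Cc1ccccc1)[C:2](=O)[CH:7]=[N+:5]=[N-:4]>>CC[C@@H:8](Cc1ccccc1)[CH:7]=[C:2]=O.[N:5]#[N:4]`. The drawn change is that of a Wolff rearrangement, and its products are a ketene and dinitrogen.

Which bonds have to change? C8 is bonded to C2 on the left of the arrow and to C7 on the right, so C8-C2 breaks and C8-C7 forms. The ethyl group, the benzyl group and the hydrogen on C8 travel with it unchanged. C7 gives up its nitrogen chain: C7-N5 breaks, and N5-N4 rises to a triple bond in the departing dinitrogen. C2 keeps its oxygen, and C2-C7 rises to a double bond. C7 keeps its one hydrogen and becomes the end of the ketene that bears the migrated group. All five changes belong to this one step.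

What becomes of the stereocentre and of the formal charges? As drawn, C8 keeps its configuration, with C7 standing where C2 stood. Neither product carries a formal charge.

How high is the saddle point that joins these structures?

Energies are electronic, at B3LYP-D3(BJ)/def2-SVP; the barrier is counted from the minimum at the reactant end of the path; each number in a solvent rests on single points at the gas-phase geometries and is set against the gas phase; 0.5 kcal/mol or less counts as about the same.

The calculation gives this rearrangement a barrier of 47.5 kcal/mol in the gas phase.

With the conductor-like model, acetonitrile raises the barrier by 0.1 kcal/mol; toluene leaves it unchanged to the tenth of a kcal/mol: both count as about the same as in the gas phase.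

With SMD, acetonitrile raises the barrier by 0.3 kcal/mol; toluene raises it by 0.7 kcal/mol: the first counts as about the same as in the gas phase.

Between the conductor-like model and SMD the barrier differs most for toluene: by 0.7 kcal/mol, SMD's being the higher.

Charges are IAO charges.

The labelled atoms are the carbonyl carbon C2, the diazo carbon C7, the migrating carbon C8 and the two diazo nitrogens N5 and N4: at them C8-C7 forms, C8-C2 and C7-N5 break, C2-C7 rises to a double bond, and N5-N4 rises to a triple bond.

The labelled atoms bear 0.41 e less charge, whatever its sign, at the transition state than at the reactant end of the path.

Of every 100 steps computed alike whose labelled atoms bear over 0.10 e less charge, signs aside, at the transition state, acetonitrile in the conductor-like model lowers the barrier in 31, leaves it about the same in 35 and raises it in 34: this step is one of the 35 with about the same barrier; in SMD acetonitrile leaves this step's barrier about the same. With the geometries unchanged, a better level, ωB97M-V/def2-TZVP, gives this step a gas-phase barrier of 39.1 kcal/mol.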